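The case concerns a small open-chain isocyanide and the nitrile isomeric with it, drawn as `CCOC[CH2:8][N+:9]#[C-:2]>>CCOC[CH2:8][C:2]#[N:9]`. On the left, the reacting atoms are a methylene carbon, C8, and the two atoms of the isocyanide group: nitrogen N9 is bonded to C8 and triple-bonded to the terminal carbon C2. As drawn, N9 carries a formal positive charge and C2 a formal negative one. C8 bears two hydrogens and one neighbouring methylene, and that neighbouring methylene bears the oxygen of an ethoxy group. The oxygen's other bond goes to an ethyl group, and two carbons separate the oxygen from N9. On the right, C2 is bonded to C8 and triple-bonded to N9, which is now the terminal atom of a cyano group, and neither atom carries a formal charge. The ethoxy group, the neighbouring methylene and the two hydrogens on C8 appear on both sides as they stand on the left. Neither drawing holds a ring. Counting bonds at C8 gives four on each side: two to hydrogen, one to the neighbouring methylene, and one to the isocyanide group on the left or to the cyano group on the right. Both drawings contain the same atoms, so the step is the isomerisation of one molecule, with no partner and no departing fragment. The two-atom group keeps its triple bond as drawn and turns end for end on the chain. Reading across the arrow, C8-N9 breaks and C8-C2 forms, and the oxygen stands on neither of these bonds. How high the saddle point between these two ends lies is the question that remains for the calculation.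

Each number in a solvent rests on single points at the gas-phase geometries, in electronic energy at B3LYP-D3(BJ)/def2-SVP, and is set against the gas phase; the barrier is counted from the minimum at the reactant end of the path; up to 0.5 kcal/mol counts as about the same. For this exchange of N9 for C2 at C8, the calculation finds a barrier of 43.8 kcal/mol in the gas phase. For acetonitrile, the conductor-like model raises the barrier by 0.4 kcal/mol; SMD lowers it by 0.2 kcal/mol: both count as about the same as in the gas phase. For toluene, the conductor-like model raises the barrier by 0.2 kcal/mol; SMD lowers it by 0.2 kcal/mol: both count as about the same as in the gas phase. Between the two solvents in the conductor-like model the barrier differs by 0.2 kcal/mol, which counts as about the same. By charge is meant the IAO charge. The labelled atoms are the methylene carbon C8, the nitrogen N9 and the carbon C2 of the isocyanide group as drawn, and at them C8-C2 forms and C8-N9 breaks. Signs aside, the labelled atoms bear about as much charge at the transition state as at the reactant end of the path. Of every 100 steps computed alike whose labelled atoms bear about as much charge, signs aside, at the transition state, acetonitrile in the conductor-like model lowers the barrier in 55, leaves it about the same in 33 and raises it in 12: this step is one of the 33 with about the same barrier; in SMD acetonitrile leaves this step's barrier about the same.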